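The forecaster thought first of a hydroxyl group handed from one end of a three-carbon cumulated unit to the other. The drawn structures show the same bookkeeping. In the reactant `O=[C:7]=[C:6]=[CH:3][OH:2]` the hydroxyl oxygen O2 is bonded to C3, and C3, C6 and C7 stand in a row of double bonds that closes with the carbonyl oxygen on C7. In the product `O=[C:7]([C:6]#[CH:3])[OH:2]` O2 is bonded to C7, which has become the carbon of a carboxylic acid group, C6-C7 has dropped to a single bond, and C3 and C6 share a triple bond. Between the two pictures O2-C7 forms and C3-O2 breaks. The reacting atoms O2, C3, C6 and C7 form a ring of four atoms at the transition state.

On the barrier, the forecaster reasoned that a shift of this kind would be very costly for a group without lone pairs. It reasoned that the oxygen could donate a lone pair into a vacant orbital on C7 while the old bond was loosening, and it expected this to bring the cost down. The forecaster argued that the carbon backbone would have to bend sharply at C6 to bring both ends within reach of one oxygen, and that this bending would be expensive. The forecaster judged hydroxyl to be a moderately good migrating group, and its guessed barrier followed from weighing these points.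

On the geometry, the forecaster assumed that the acid would be much more stable than the cumulated reactant. It inferred that the transition state should therefore look like the reactant. The breaking bond was expected to be only moderately stretched. The forming contact was expected to be clearly longer than the corresponding bond of the acid. The forecaster concluded that the transition state would be early.

The saddle point and the energies are the RGD1 data set's: electronic energies at B3LYP-D3/TZVP in the gas phase, each side as the set optimised it. The set assigned the saddle point to this reaction with a trained classifier and reports no path followed from it at a DFT level. Bond orders (Wiberg, IAO basis) and IAO charges are ours, at B3LYP-D3(BJ)/def2-SVP on the set's geometries.

The geometry of the four-membered ring comes before the energies. For the forming bond, the optimised saddle point has an O2-C7 distance of 1.73 Å at the transition state. Set against that value, the forecast of 1.90 Å for O2-C7 was 0.17 Å too long. The breaking bond shows a C3-O2 distance of 1.85 Å. For this second length, the forecast of 1.65 Å for C3-O2 was 0.20 Å too short. The two lengths can be set side by side: C3-O2 at the transition state, 1.85 Å, is longer than O2-C7, 1.73 Å.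

Bond orders describe the same picture in another currency. The analysis assigns a bond order of 0.55 for O2-C7 at the transition state and a bond order of 0.47 for C3-O2. In the carbon backbone it finds a bond order of 1.12 for C7-C6 and a bond order of 2.18 for C3-C6. Expressed as shares of the change between reactant and product, O2-C7 has made 48% of its change in bond order, and C3-O2 has made 61% of its change in bond order. On average the two forming and breaking bonds stand at 54% of their change in bond order. The same analysis yields a synchronicity of 0.89 at the transition state. As to where the saddle point stands between the two sides, the blind forecast that the transition state would be early does not hold: this is a central transition state.

The energies remain. The balance between the two sides is a reaction energy of -5.5 kcal/mol. Seen from the acid, the calculation gives a 68.5 kcal/mol reverse barrier above the product. In the forward direction the four-membered saddle point amounts to a barrier above the reactant that comes to 63.0 kcal/mol. The blind forecast of 38.0 kcal/mol for the barrier was 25.0 kcal/mol too low.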